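`CC[B:5](CC)[CH2:7]/[CH:8]=[CH:2]/OC(F)(F)F>>CC[B:5](CC)[C@@H:2](OC(F)(F)F)[CH:8]=[CH2:7]`

`CC[B:5](CC)[CH2:7]/[CH:8]=[CH:2]/c1ccoc1>>CC[B:5](CC)[C@@H:2](c1ccoc1)[CH:8]=[CH2:7]`

Each of the two reactions drawn here, read from left to right, is a 1,3-borotropic shift of an allylboron compound.

The single change between the two structures is the group on C2: the trifluoromethoxy member carries a trifluoromethoxy group there, joined through its oxygen, and the 3-furyl member carries a 3-furyl group, a five-membered ring with one oxygen atom, joined through a ring carbon. The remainder of each reactant is identical. Boron B5 bears two ethyl groups and the methylene carbon C7, and C7, C8 and C2 make up a three-carbon allyl chain with its double bond between C8 and C2. In both reactions the B5-C2 bond forms and the B5-C7 bond breaks, so boron passes from one end of the allyl chain to the other. The C7-C8 bond rises to a double bond, and the C8-C2 bond drops to a single bond. The changed group therefore sits directly on a reacting atom, C2, the carbon that gains the bond to boron. Each product has B5, still bearing its two ethyl groups, bonded to C2. There C2 is a stereocentre that holds the changed group, one hydrogen and a vinyl group made up of C8 and the new methylene end C7.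

The two barriers have one kind of zero: the reactant at its lowest located minimum; no structure is optimised anew for the other kind of energy: geometries and harmonic frequencies are those of B3LYP-D3(BJ)/def2-SVP; every barrier below is computed at B3LYP-D3(BJ)/def2-SVP in the gas phase; two barriers that lie 1.0 kcal/mol or less apart count as too close to call; 298.15 K and 1 atm, ideal gas, are the conditions of the free energies. For the trifluoromethoxy member the barrier in electronic energy is 14.5 kcal/mol, for the 3-furyl member it is 16.4 kcal/mol; the gap is 1.9 kcal/mol, and the lower barrier is the trifluoromethoxy member's. In free energy one finds a barrier of 17.4 kcal/mol for the trifluoromethoxy member and of 19.2 kcal/mol for the 3-furyl member: the two lie 1.8 kcal/mol apart, and the trifluoromethoxy member has the lower barrier. Between electronic energy and free energy the two barriers move by +2.9 kcal/mol (the trifluoromethoxy member) and +2.8 kcal/mol (the 3-furyl member); with its sign, as the 3-furyl member's barrier less the trifluoromethoxy member's, the gap reads +1.9 kcal/mol and then +1.8 kcal/mol: a move of 0.1 kcal/mol. For the 90 pairs counted in this class, which 91 reactions make up, a gap moves by 0.6 kcal/mol in the median where a barrier moves by 2.5 kcal/mol (sizes alone), and by 1.0 kcal/mol or less in eight pairs of ten; where the gap is called in electronic energy, in 56 pairs, the order holds in free energy in 52, turns in none and is too close to call in 4; the count holds this pair too. If a further pair of this class is in question, take the gap in electronic energy as the estimate of the gap in free energy, usually to within 1.0 kcal/mol; a single barrier is another matter: its median move, 2.5 kcal/mol, is at least twice the gap's, 0.6 kcal/mol; what is counted is how the change of the kind of energy carries through a pair, not the error of the harmonic treatment. For this pair the gap's move is 0.1 kcal/mol: within the 1.0 kcal/mol of eight in ten; and the order stands: the lower barrier is the trifluoromethoxy member's in electronic energy and in free energy.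

How often such an estimate holds was counted on some computed cases of the class; for further cases it may hold less often.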